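Across `[H]/N=[C:3](\[C:5](C)=[N:6]\N)[CH2:8]N>>C[C:5]([N:6](N)[CH2:8]N)=[C:3]=N`, C8-N6 forms. In the same step, C8-C3 breaks. The steps of its class are taken from two public data sets and computed anew: those in which the same pattern of bonds between the same elements forms, breaks and changes in order.

The reactant is an open chain that holds two carbon-nitrogen double bonds on neighbouring carbons, C3 and C5. C3 is an imine carbon: its double bond goes to a nitrogen that carries one hydrogen, and its two other neighbours are C5 and C8. C8 is a methylene carbon with a primary amino group on it, and with that group it forms an aminomethyl substituent on C3. C5 is the carbon of a hydrazone: it bears a methyl group, is joined to C3 by a single bond, and has its double bond to N6. N6 carries an amino group and no hydrogen of its own. Both structures are neutral as drawn, with no formal charge on any atom, and they hold the same atoms: this is the isomerisation of one molecule into one molecule.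

The aminomethyl group stands on C3 in the reactant and on N6 in the product. In the same step C5-C3 rises to a double bond and C5-N6 drops to a single bond. Every hydrogen stays on its atom. What is new in the product is a ketenimine unit: C3 now bears two double bonds, one to C5 and one to its nitrogen, while N6 now bears three single bonds, to C5, to C8 and to its amino group. At the saddle point the reacting atoms C3, C5, N6 and C8 form a ring of four atoms.

Gas phase, electronic energies, barriers from the minimum at the reactant end of the path; the geometries come from B3LYP-D3(BJ)/def2-SVP. The barrier of this step: 94.7 kcal/mol at M06-2X/def2-TZVP; 95.1 kcal/mol at ωB97M-V/def2-TZVP; the move, +0.4 kcal/mol. The class's own record, 282 steps computed alike: a median move of -0.1 kcal/mol, eight of ten from -0.8 kcal/mol to +1.0 kcal/mol: this step lies inside that span. Between M06-2X/def2-TZVP and ωB97M-V/def2-TZVP the class's median move is small, -0.1 kcal/mol: on a next step of this class computed alike it is the allowance that counts: 1.1 kcal/mol around the barrier at M06-2X/def2-TZVP with the median added, as in eight of ten or more of these steps. This step's own sum, 94.6 kcal/mol, misses its barrier at ωB97M-V/def2-TZVP by 0.5 kcal/mol: within the allowance; without the median added the miss is 0.4 kcal/mol; this step is itself among the 282 steps counted.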